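Take the structure as drawn before asking anything of it: `Brc1ccc([C:5](=[CH2:3])/[CH:2]=[CH:6]\[CH:1]=[CH:9]/[CH3:11])cc1`. C11 is a methyl carbon at the end of the chain, bonded to C9 and holding H11. C2 carries one hydrogen and is bonded to C5. C5 bears the bromophenyl ring and the methylene carbon C3. The three drawn double bonds are C9-C1, C6-C2 and C5-C3.

What has to be known next is where H11 can go. H11-C11 breaks on both paths. On the one-seven hydrogen shift to EZ-alkenes, H11-C3 forms. There C11-C9, C1-C6 and C2-C5 rise to double bonds, while C9-C1, C6-C2 and C5-C3 drop to single bonds. The drawn reaction is `Brc1ccc([C:5](=[CH2:3])/[CH:2]=[CH:6]\[CH:1]=[CH:9]/[CH3:11])cc1>>Brc1ccc(/[C:5]([CH3:3])=[CH:2]/[CH:6]=[CH:1]\[CH:9]=[CH2:11])cc1`. On the one-five hydrogen shift to Z-alkene, H11-C2 forms. There C11-C9 and C1-C6 rise to double bonds, while C9-C1 and C6-C2 drop to single bonds. The drawn reaction is `C=C(c1ccc(Br)cc1)/[CH:2]=[CH:6]\[CH:1]=[CH:9]/[CH3:11]>>C=C(c1ccc(Br)cc1)[CH2:2]/[CH:6]=[CH:1]\[CH:9]=[CH2:11]`.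

What should one expect before any number arrives? The forecaster reasoned that the folded chain would let C11 and C3 approach each other readily. It argued that the whole triene would take part in the one-seven shift, and that more pi electrons would share the load at its transition state. The forecaster thought that the one-five shift would need a tighter, more compressed geometry. The forecaster reasoned that the aryl group would conjugate with the new C5-C2 double bond in the one-seven shift, and, mistakenly, that it would lose conjugation in the one-five shift, where it in fact stays conjugated with the C5-C3 double bond and only that styrene unit's conjugation with the diene is lost. The forecaster expected that the one-seven shift would have the lower barrier, and that a definite gap would separate the two paths.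

The level is ωB97M-V/def2-TZVP//B3LYP-D3(BJ)/def2-SVP in the gas phase and the energies are given in electronic energy, unless something else is named; a barrier is counted from the reactant at its lowest located minimum. The blind forecast that the one-seven hydrogen shift to EZ-alkenes path would have the lower barrier holds: the barrier in electronic energy above the reactant at its lowest located minimum at ωB97M-V/def2-TZVP//B3LYP-D3(BJ)/def2-SVP in the gas phase on the one-seven hydrogen shift to EZ-alkenes path, 25.5 kcal/mol, is lower than that on the one-five hydrogen shift to Z-alkene path, 39.9 kcal/mol. On the size of the gap, the blind forecast of 8.0 kcal/mol for the gap by which the one-seven hydrogen shift to EZ-alkenes path would lie below the other, both barriers taken in electronic energy above the reactant at its lowest located minimum at ωB97M-V/def2-TZVP//B3LYP-D3(BJ)/def2-SVP in the gas phase, came out 6.4 kcal/mol too small.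

A sceptic wants that gap stated plainly. The barrier in electronic energy above the reactant at its lowest located minimum at ωB97M-V/def2-TZVP//B3LYP-D3(BJ)/def2-SVP in the gas phase of the one-seven hydrogen shift to EZ-alkenes path lies 14.4 kcal/mol below that of the one-five hydrogen shift to Z-alkene path. The one-seven hydrogen shift to EZ-alkenes path is favoured over the one-five hydrogen shift to Z-alkene path, of the paths computed. One more pair of barriers remains to be set down: the barrier in electronic energy above the reactant at its lowest located minimum at B3LYP-D3(BJ)/def2-SVP in the gas phase on the one-seven hydrogen shift to EZ-alkenes path, 18.8 kcal/mol, is lower than that on the one-five hydrogen shift to Z-alkene path, 37.9 kcal/mol. What of the two products, measured against the reactant? The reaction energy in electronic energy between the separate, relaxed molecules of the two sides at ωB97M-V/def2-TZVP//B3LYP-D3(BJ)/def2-SVP in the gas phase on the one-seven hydrogen shift to EZ-alkenes path, -2.3 kcal/mol, is lower than that on the one-five hydrogen shift to Z-alkene path, 2.4 kcal/mol.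

The transition states still have to be examined. By bond order is meant the Wiberg bond order in the IAO basis, by charge the IAO charge, at B3LYP-D3(BJ)/def2-SVP. Where does H11 stand between C11 and C3 on the one-seven path? The optimised structure has lengths of 1.37 Å for H11-C3 and 1.37 Å for H11-C11 at the transition state of the one-seven hydrogen shift to EZ-alkenes path. H11-C11 and H11-C3 are about equally far along at the transition state of the one-seven hydrogen shift to EZ-alkenes path. The one-five path comes to lengths of 1.46 Å for H11-C2 and 1.43 Å for H11-C11 at the transition state of the one-five hydrogen shift to Z-alkene path. H11-C11 and H11-C2 are about equally far along at the transition state of the one-five hydrogen shift to Z-alkene path. As for the position on the path, the transition state is central in both paths.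

Does the migrating hydrogen carry a different charge on the two paths? The charge on H11 at the transition state of the one-seven hydrogen shift to EZ-alkenes path, 0.16 e, is more positive than that at the transition state of the one-five hydrogen shift to Z-alkene path, 0.13 e, and the charge on C11 at the transition state of the one-five hydrogen shift to Z-alkene path, -0.34 e, and that at the transition state of the one-seven hydrogen shift to EZ-alkenes path, -0.33 e, are about the same.

One distance can be set beside its counterpart, since both paths break the same bond. Side by side, H11-C11 at the transition state of the one-five hydrogen shift to Z-alkene path, 1.43 Å, is longer than that bond at the transition state of the one-seven hydrogen shift to EZ-alkenes path, 1.37 Å. Does the H11-C11 distance at the transition state go along with the barrier here?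

In this pair the lower barrier in electronic energy above the reactant at its lowest located minimum at ωB97M-V/def2-TZVP//B3LYP-D3(BJ)/def2-SVP in the gas phase goes with the shorter H11-C11 distance at the transition state.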